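Both paths begin from the same two molecules, the diene `CS(=O)(=O)[C:3]([CH:7]=[CH2:9])=[CH2:5]` and the alkene `N#C/[CH:1]=[CH:4]\C#N`. In the diene, C3 carries the methylsulfonyl group and is doubly bonded to the methylene end C5; its other neighbour, C7, is doubly bonded to the methylene end C9. In the alkene, C1 and C4 each carry a cyano group, and the two cyano groups stand on the same side of the double bond. The two ends of the diene are unlike: C5 sits on C3, the carbon with the methylsulfonyl group, and C9 sits on C7, which carries hydrogen. C1 and C4 are alike as drawn.

The overall change is `CS(=O)(=O)[C:3]([CH:7]=[CH2:9])=[CH2:5].N#C/[CH:1]=[CH:4]\C#N>>CS(=O)(=O)[C:3]1=[CH:7][CH2:9][C@@H:1](C#N)[C@@H:4](C#N)[CH2:5]1`. C9-C1 is a new bond, and C5-C4 is a new bond. C7-C3 rises to a double bond. C9-C7, C3-C5 and C1-C4 each drop to a single bond. The product ring has six atoms: C3, C7, C9, C1, C4 and C5. The methylsulfonyl group stays on C3, and the cyano groups stay on the neighbouring ring atoms C1 and C4.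

This list of changing bonds is the same on both paths, and the fork lies in the name. One transition state is called exo and the other endo, and in each the reacting atoms form a ring of six atoms. The exo path ends at `CS(=O)(=O)[C:3]1=[CH:7][CH2:9][C@@H:1](C#N)[C@@H:4](C#N)[CH2:5]1`, the endo path at `CS(=O)(=O)[C:3]1=[CH:7][CH2:9][C@H:1](C#N)[C@H:4](C#N)[CH2:5]1`, two drawings that are mirror images; the hand drawn is arbitrary, as each path gives both enantiomers. How high does each transition state stand? How far have the bonds come on the way there? Do the unlike ends of the diene leave a mark on the two new bonds?

For the energies that come next, unless something else is named, an energy here is an electronic energy at ωB97M-V/def2-TZVP on geometries from B3LYP-D3(BJ)/def2-SVP in the gas phase, and a barrier is counted from the separated molecules. For the progress of the bonds, by bond order is meant the Wiberg bond order in the IAO basis, by charge the IAO charge, at B3LYP-D3(BJ)/def2-SVP. In the calculation, the transition state is early in both paths. For the two climbs to these saddle points, the barrier in electronic energy above the separated molecules at ωB97M-V/def2-TZVP//B3LYP-D3(BJ)/def2-SVP in the gas phase on the exo path, 15.4 kcal/mol, and that on the endo path, 15.5 kcal/mol, are about the same. Set side by side, the barrier in electronic energy above the separated molecules at ωB97M-V/def2-TZVP//B3LYP-D3(BJ)/def2-SVP in the gas phase of the endo path and that of the exo path lie 0.1 kcal/mol apart, which counts as about the same. As for a verdict between the two, the exo path and the endo path lie too close to name a winner.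

What do the two saddle points look like when bonds and charges are compared? The two paths are about the same in the mean share of their change in bond order that the two forming bonds have made, the charge on C9, the charge on C5, the charge on C1, the charge on C4 and the synchronicity, all at the transition state. Which of the two new bonds has come further on the endo path? At that saddle point, C9-C1 and C5-C4 are about equally far along at the endo transition state. Beyond the saddle points lie the two ring products, and for these the reaction energy in electronic energy between the separate, relaxed molecules of the two sides at ωB97M-V/def2-TZVP//B3LYP-D3(BJ)/def2-SVP in the gas phase on the exo path, -52.0 kcal/mol, and that on the endo path, -51.9 kcal/mol, are about the same. The small gap between these values can only come from the conformers computed. A further comparison concerns the geometry optimisation itself, where the barrier in electronic energy above the separated molecules at B3LYP-D3(BJ)/def2-SVP in the gas phase on the exo path, 9.2 kcal/mol, and that on the endo path, 9.2 kcal/mol, are about the same.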